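Here is our molecule on the board: `c1(C)cc(C)c(c(c1)C)C1C(=O)OC2(C=1O[C:6](=O)[C:4]([N:5]1[CH2:1]CCC[CH2:3]1)=[O:2])CCCC2`. We start at the mesityl ring, which hangs from one alkene carbon of a butenolide. The ring oxygen and lactone carbonyl lie on one side of that butenolide, and its far corner is a spiro carbon shared with a cyclopentane. The other alkene carbon carries an oxygen, and that oxygen leads us into an ester whose carbonyl carbon is C6. C6 is bonded straight to C4, which holds O2 and N5, giving two carbonyls side by side. N5 closes a piperidine ring, with C1 and C3 as its two ring carbons on nitrogen. We put our finger on C4-N5. The motion is a turn about the carbon-nitrogen bond in a tertiary amide. C1 and C3 flank the moving bond, while C6 and O2 sit on its other end. OrbMol v2 (a neural network potential) provided both energies and geometries. Now we list what the drawing leaves open. Which way do C1 and C3 travel? Does C4-N5 stretch on the way up? Does N5 hold its shape or fold? Does the ester carbonyl at C6 stay put? Do the two ends sit level, and how tall is the top?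

C3 and C1 trade places: C3 is on the side of O2 before the turn, C1 after the turn. C3 and C1 are alike in the drawing, so any gap between the ends comes from the shape of the rest. We follow the angles first. The torsion O2-C4-N5-C3 is about 5° before the turn, 69° at the saddle and about 170° after the turn. The dihedral angle O2-C4-N5-C1 reads -61° in the transition structure, against about 180° before the turn and about 0° after the turn. At the transition state C3 and C1 straddle the carbonyl plane and lean toward O2. Next we read the bonds around C4. C4-N5 is 1.34 Å before the turn, 1.41 Å at the saddle and 1.34 Å after the turn. C4-O2 is 1.22 Å before the turn, 1.20 Å in the transition state and 1.22 Å after the turn. C4-C6 comes to 1.55 Å in the transition structure, against 1.53 Å before the turn and 1.53 Å after the turn. At the nitrogen end, the total of the bond angles around N5 moves from 360° through about 340° at the saddle to 359°. The group joined through C6-C4 turns as well. The potential stands in for ωB97M-V/def2-TZVPD. We now write the energies beside our three points. Values are gas-phase electronic energy, measured from the starting form. The turn costs a 23.6 kcal/mol barrier. A single initial conformer underlies the barrier. Counted from the start, the final form is 4.3 kcal/mol higher. We add a barrier of 19.3 kcal/mol for the way back to the board. Only one of the two paths over the top was followed.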